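Which bonds change in the step `CC(C)C/[N:8]=[CH:3]/[N-:9][N+:4]#[C:5]C>>CC(C)C[n:8]1[c:5](C)[n:4][n:9][cH:3]1`, how far have they come at the transition state, and where does the step end?

The one bond that has to form is C5-N8, which closes the ring. As drawn, from left to right, this step is a ring closure of an N-imidoyl nitrile imine to a 4H-1,2,4-triazole. Nothing breaks outright: C3-N8 drops to a single bond, N9-C3 rises to a double bond, and C5-N4 goes from a triple to a double bond. The reactant carries a formal positive charge on N4 and a formal negative charge on N9, and the drawn product carries neither. That product is a five-membered ring. C5 bears a methyl group, C3 a hydrogen and N8 an isobutyl group.

How close are the two ring-closing atoms at the saddle point? The optimised structure has C5-N8 at 2.46 Å at the transition state, on the way to C5-N8 at 1.38 Å at the product end of the path. Bond orders are Wiberg bond orders in the IAO basis and charges are IAO charges, at B3LYP-D3(BJ)/def2-SVP. How far has the new bond come by this point, and where do the other three stand? C5-N8 has covered 12% of the way to its product bond order at the transition state, and the saddle point carries C5-N8 with a bond order of 0.20. The three bonds that rearrange stand at N9-C3 with a bond order of 1.22, C5-N4 with a bond order of 2.27 and C3-N8 with a bond order of 1.71. Where does that place the transition state between reactant and product? This is an early transition state. Along the path the bonds change in one stage.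

Does charge move between the two closing atoms on the way to the saddle point? The nitrogen end shows -0.37 e on N8 at the reactant end of the path, then -0.36 e on N8 at the transition state. The carbon end shows 0.08 e on C5 at the reactant end of the path, then 0.15 e on C5 at the transition state.

How high is the barrier? What follows is electronic energy at ωB97X-D/def2-TZVP on geometries from B3LYP-D3(BJ)/def2-SVP in the gas phase, with each barrier counted from the reactant at its lowest located minimum, wherever nothing else is named. The calculation gives a 5.4 kcal/mol barrier above the reactant at its lowest located minimum, in electronic energy at ωB97X-D/def2-TZVP//B3LYP-D3(BJ)/def2-SVP in the gas phase. Does the medium move it? At B3LYP-D3(BJ)/def2-SVP, in electronic energy, the SMD (solvation model based on density) continuum model of acetonitrile in place of the gas phase moves the barrier, counted from the reactant at its lowest located minimum, by 0.8 kcal/mol: the two values count as about the same. Where does the step end? It closes with a -61.1 kcal/mol reaction energy between the reactant and the product, each at its lowest located minimum, in electronic energy at ωB97X-D/def2-TZVP//B3LYP-D3(BJ)/def2-SVP in the gas phase.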